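The isopropyl member: `CC(C)/[N:5]=[CH:7]/[O:4][C:2](C)=O>>CC(C)[N:5]([C:2](C)=O)[CH:7]=[O:4]`. The benzyl member: `C[C:2](=O)[O:4]/[CH:7]=[N:5]/Cc1ccccc1>>C[C:2](=O)[N:5](Cc1ccccc1)[CH:7]=[O:4]`. Each of the two reactions drawn here, read from left to right, is a Mumm rearrangement.

The reacting atoms are the same in both reactions. In each starting molecule, an acetyl group, with C2 as its carbonyl carbon, is bonded through O4 to C7. C7 carries one hydrogen and is double-bonded to N5. In both the isopropyl member and the benzyl member, the acetyl group passes from O4 to N5: N5-C2 forms and O4-C2 breaks. As drawn, C7-O4 rises to a double bond and C7-N5 drops to a single bond, leaving C7 as the carbon of a formyl group.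

The one group that is changed is the substituent on N5, which is an atom that gains a bond. In the isopropyl member, N5 carries a carbon bearing one hydrogen and two methyl groups. In the benzyl member, N5 carries a methylene carbon joined to a six-membered phenyl ring. Each product is an imide: N5 bears an acetyl group, a formyl group and the substituent it started with, isopropyl in one product and benzyl in the other.

One set of geometries, from the gas phase, serves both media; the numbers compared are electronic energies at B3LYP-D3(BJ)/def2-SVP; either member's barrier starts from the reactant at its lowest located minimum; a gap is called only where it is larger than 1.0 kcal/mol.

For the isopropyl member the barrier in the gas phase is 23.5 kcal/mol, for the benzyl member it is 22.7 kcal/mol; at 0.8 kcal/mol apart the two are too close to call.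

The barriers in a conductor-like polarizable continuum model of acetonitrile are 22.7 kcal/mol for the isopropyl member and 21.6 kcal/mol for the benzyl member; between the two lies a gap of 1.1 kcal/mol, the benzyl member being the lower.

Between the gas phase and the conductor-like model of acetonitrile the two barriers move by -0.8 kcal/mol (the isopropyl member) and -1.1 kcal/mol (the benzyl member); the benzyl member's barrier less the isopropyl member's makes a gap of -0.8 kcal/mol before the change and of -1.1 kcal/mol after, a move of 0.3 kcal/mol.

Over 136 counted pairs, made of 109 reactions of this class, by size, the median move is 0.7 kcal/mol for a barrier and 0.5 kcal/mol for a gap, and eight gaps of ten move by 1.0 kcal/mol or less; of the 70 pairs whose gap is called in the gas phase, the order is kept in the conductor-like model of acetonitrile by 51, turned round by none and too close to call for 19; this pair is among those counted.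

For a further pair of this class, the gap in the conductor-like model of acetonitrile is usually found within 1.0 kcal/mol of the gap in the gas phase; a barrier by itself moves by 0.7 kcal/mol in the median, more than a gap (0.5 kcal/mol) but less than twice as far; these numbers are on the change of medium alone, not on how true the continuum model is.

Worked on this pair: a move of 0.3 kcal/mol, within the 1.0 kcal/mol that eight of ten keep; and an order that cannot be called in the gas phase is called in the conductor-like model of acetonitrile: the lower barrier is the benzyl member's.

How often such an estimate holds was counted on some computed cases of the class; for further cases it may hold less often.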